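The first thought on seeing `O=C1CC[N+:4](=[CH2:6])[N-:9]1.COC(=O)[CH:7]=[CH2:8]>>COC(=O)[C@H:7]1[N:9]2C(=O)CC[N:4]2[CH2:6][CH2:8]1` concerns which end of one molecule meets which end of the other. The step drawn here, read from left to right, is a 1,3-dipolar cycloaddition of an azomethine imine to an alkene. Partner A is `[CH2:6]=[N+:4]1CCC(=O)[N-:9]1`, which bears N4, C6 and N9, and partner B is `[CH2:8]=[CH:7]C(=O)OC`, which bears C7 and C8. Partner A is built on a five-membered ring that holds a carbonyl group. In that ring, N4 bears a formal positive charge and carries the methylene end C6 through a double bond, while N9 bears a formal negative charge and stands next to the carbonyl carbon. Partner B carries the ester group on C7, and C8 is the terminal carbon of its double bond. On the right of the arrow, C6-C8 and N9-C7 are new bonds, and C6-N4 and C8-C7 each drop to a single bond.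

The forecaster reasoned that the ester group would polarize the double bond of partner B and make C8 its electrophilic end. It thought that negative charge would build at C7 during the attack. The forecaster mistakenly judged that the two new bonds would be matched in polarity; in fact the nucleophilic end of the dipole is N9, which bonds to C7 and not to C8. It expected C6-C8 to be the more advanced bond at the transition state, because C6 should be the most reactive terminus of the dipole and should couple to the unsubstituted alkene carbon. N9-C7 should trail, because N9 would be stabilized by delocalization into the carbonyl and C7 would carry the ester group. The forecaster concluded that the transition state would sit early on the path, with only partial bonding at both sites. It pictured C6-C8 as the shorter of the two partial bonds at that point. The forecaster assumed that dipoles of this cyclic type would react readily with such alkenes, and it inferred a figure for the barrier from that.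

The transition state examined in the calculation is endo, with the ester carbonyl group s-cis to the reacting double bond of partner B. How long are the two forming bonds there? The optimised structure has C6-C8 at 2.02 Å at the transition state; the forecast of 2.20 Å for C6-C8 is 0.18 Å longer than the calculated value. The other contact comes out with N9-C7 at 2.45 Å. The forecast of 2.50 Å for N9-C7 is 0.05 Å longer than the calculated value and counts as a hit. Beside these stand the finished bonds, C6-C8 at 1.54 Å at the product end of the path and N9-C7 at 1.46 Å.

How far have the bonds come in terms of order? The charges are IAO charges and the bond orders are of Wiberg's kind, in the IAO basis, at B3LYP-D3(BJ)/def2-SVP. The saddle point has a bond order of 0.48 for C6-C8 at the transition state and a bond order of 0.22 for N9-C7. The two drawn double bonds stand at a bond order of 1.31 for C6-N4 and a bond order of 1.46 for C8-C7. C6-C8 has made 47% of its change in bond order, and N9-C7 has made 22% of its change in bond order. On average the two forming bonds stand at 34% of their change in bond order, with a synchronicity of 0.63 at the transition state. The blind forecast that the transition state would be early holds: the saddle point is early. The path runs in one stage, and along the path C6-C8 changes before N9-C7.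

Which way does charge move between the partners? Partner A has given up 0.10 e of charge at the transition state, and partner B has taken up 0.10 e of charge at the transition state. Atom by atom, the methylene end of partner A has -0.22 e on C6 at the reactant end of the path, and the same atom has -0.17 e on C6 at the transition state. The pair for the nitrogen end is -0.34 e on N9 at the reactant end of the path and -0.28 e on N9 at the transition state. The terminal carbon of partner B shows -0.25 e on C8 at the reactant end of the path and -0.27 e on C8 at the transition state. For the frontier orbitals of the two partners, the gap from the HOMO of partner A to the LUMO of partner B at B3LYP-D3(BJ)/def2-SVP, 4.8 eV, is smaller than the gap from the HOMO of partner B to the LUMO of partner A at B3LYP-D3(BJ)/def2-SVP, 5.9 eV.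

What remains is the energy of the step. Here the level is ωB97M-V/def2-TZVP//B3LYP-D3(BJ)/def2-SVP in the gas phase, energies are told in electronic energy and a barrier is measured from the separated molecules, save where something else is named. As to the price of reaching the saddle point geometry, the electronic distortion energy of partner A at B3LYP-D3(BJ)/def2-SVP in the gas phase, 12.1 kcal/mol, is larger than that of partner B, 8.8 kcal/mol. Against that cost stands an electronic interaction energy of -25.0 kcal/mol between the two distorted partners at the transition state at B3LYP-D3(BJ)/def2-SVP in the gas phase. The overall step comes with a reaction energy that comes to -43.9 kcal/mol between the separate, relaxed molecules of the two sides, in electronic energy at ωB97M-V/def2-TZVP//B3LYP-D3(BJ)/def2-SVP in the gas phase. The climb itself is a barrier that comes to 2.7 kcal/mol above the separated molecules, in electronic energy at ωB97M-V/def2-TZVP//B3LYP-D3(BJ)/def2-SVP in the gas phase. The blind forecast of 12.0 kcal/mol for the barrier in electronic energy above the separated molecules at ωB97M-V/def2-TZVP//B3LYP-D3(BJ)/def2-SVP in the gas phase lies 9.3 kcal/mol over the calculated value.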